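`O=[C:2]1[CH2:5][C@H:9](c2ccc(C(F)(F)F)cc2)[O:4]1>>O=[C:2]=[O:4].FC(F)(F)c1ccc([CH:9]=[CH2:5])cc1`

`O=[C:2]1[CH2:5][C@H:9](c2ccncc2)[O:4]1>>O=[C:2]=[O:4].c1cc([CH:9]=[CH2:5])ccn1`

As drawn, from left to right, either reaction is a loss of carbon dioxide from a beta-lactone ([2+2] cycloreversion to an alkene).

What stays the same in both reactions is the reacting core. The reactant of the 4-(trifluoromethyl)phenyl member and that of the 4-pyridyl member each hold a four-membered ring of three carbons and one oxygen, with a carbonyl group in the ring. The ring atoms run C2, C5, C9, O4. C2 is the carbonyl carbon, C5 is a methylene carbon, C9 carries one hydrogen and one aromatic substituent, and O4 is the ring oxygen, bonded to both C9 and C2. Two bonds of the ring break: C5-C2 and C9-O4. Of the two ring bonds that remain, C5-C9 rises to a double bond and O4-C2 rises to a double bond.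

The one group that differs is the aromatic substituent, which is bonded directly to C9, an atom of a breaking bond. In the 4-(trifluoromethyl)phenyl member it is a benzene ring with a trifluoromethyl group para to the attachment point. In the 4-pyridyl member it is a pyridine ring with its nitrogen para to the attachment point. C2 departs with O4 and the carbonyl oxygen as carbon dioxide, the same product in both members. C5 and C9 remain as the double bond of the second product: a styrene bearing the trifluoromethyl group in the 4-(trifluoromethyl)phenyl member, and a vinylpyridine in the 4-pyridyl member.

One set of geometries, from B3LYP-D3(BJ)/def2-SVP, serves both levels; the numbers compared are electronic energies in the gas phase; a barrier means, for both members, the height above the reactant at its lowest located minimum; no lower barrier is named where the two lie within 1.0 kcal/mol.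

At B3LYP-D3(BJ)/def2-SVP one finds a barrier of 33.7 kcal/mol for the 4-(trifluoromethyl)phenyl member and of 35.2 kcal/mol for the 4-pyridyl member: the two lie 1.5 kcal/mol apart, and the 4-(trifluoromethyl)phenyl member has the lower barrier.

The barriers at B3LYP-D3(BJ)/def2-TZVP are 30.2 kcal/mol for the 4-(trifluoromethyl)phenyl member and 31.7 kcal/mol for the 4-pyridyl member; the gap is 1.5 kcal/mol, and the lower barrier is the 4-(trifluoromethyl)phenyl member's.

The change from B3LYP-D3(BJ)/def2-SVP to B3LYP-D3(BJ)/def2-TZVP moves the 4-(trifluoromethyl)phenyl member's barrier by -3.5 kcal/mol and the 4-pyridyl member's by -3.5 kcal/mol; the gap, the 4-pyridyl member's barrier less the 4-(trifluoromethyl)phenyl member's, stays at +1.5 kcal/mol: unchanged to the tenth.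

Among 196 counted pairs that 106 reactions of the class form, a barrier's move has a median size of 3.4 kcal/mol, a gap's move one of 0.5 kcal/mol, and eight of ten gaps move by no more than 1.0 kcal/mol; 151 of the pairs have a gap that is called at B3LYP-D3(BJ)/def2-SVP: at B3LYP-D3(BJ)/def2-TZVP the order is kept in 140 of these, turned round in none and too close to call in 11; this pair is one of those counted.

For a further pair of this class, the gap at B3LYP-D3(BJ)/def2-TZVP is estimated as the gap at B3LYP-D3(BJ)/def2-SVP, plus or minus 1.0 kcal/mol in eight cases of ten; a single barrier is another matter: its median move, 3.4 kcal/mol, is at least twice the gap's, 0.5 kcal/mol; how true either level is lies outside these numbers.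

This pair's gap moves by 0.0 kcal/mol, within the allowance of 1.0 kcal/mol; the order of the two holds, with the 4-(trifluoromethyl)phenyl member the lower at B3LYP-D3(BJ)/def2-SVP as at B3LYP-D3(BJ)/def2-TZVP.

How often such an estimate holds was counted on some computed cases of the class; for further cases it may hold less often.

On the same geometries the more reliable ωB97M-V/def2-TZVP gives barriers of 40.7 kcal/mol for the 4-(trifluoromethyl)phenyl member and 42.0 kcal/mol for the 4-pyridyl member.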